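Two bonds are at stake in `FC(F)c1cc[c:1]([N+:6]#[C-:5])cc1>>FC(F)c1cc[c:1]([C:5]#[N:6])cc1`: C1-C5 forms and C1-N6 breaks. As drawn, from left to right, this step is a rearrangement of an isocyanide to a nitrile.

What is the starting molecule? The reactant, `[C-]#[N+]c1ccc(C(F)F)cc1`, is a benzene ring with two substituents placed para to each other. Its ring holds six carbon atoms, and four of them carry a hydrogen atom each.

What sits at the reacting atoms? C1 is a ring carbon, and it bears the isocyano group through N6. N6 carries a formal positive charge and has two neighbours, C1 and C5, with a triple bond to C5. C5 is the terminal atom of the group, carries a formal negative charge and is bonded to N6 alone.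

What stands across the ring from C1? The para carbon bears a difluoromethyl group, a single carbon with two fluorine atoms and one hydrogen atom. None of the bonds of this group is among those that change.

How does the connection at C1 differ between the two sides of the arrow? C1 keeps its two ring neighbours on both sides, and its third bond runs to a different atom of the same two-atom group. Reactant and product hold the same atoms.

What is new in the product? In `[N:6]#[C:5][c:1]1ccc(C(F)F)cc1` both formal charges are gone. C1-C5 is the new bond: C1 now bears C5, C5 bears the triple bond to N6, and N6 is the terminal atom of a cyano group.

Barriers from the reactant at its lowest located minimum, in electronic energy, in the gas phase, on geometries optimised at B3LYP-D3(BJ)/def2-SVP. Between B3LYP-D3(BJ)/def2-SVP and B3LYP-D3(BJ)/def2-TZVP this step's barrier moves by -2.7 kcal/mol: from 42.3 kcal/mol to 39.6 kcal/mol. Eight of ten of the 192 steps of its class computed alike show a move between -3.4 kcal/mol and -2.5 kcal/mol, with a median of -2.8 kcal/mol: this step lies inside that span. For a next step of this class computed alike: add the class's median to the barrier at B3LYP-D3(BJ)/def2-SVP and allow for 0.6 kcal/mol: so near the sum came to the barrier at B3LYP-D3(BJ)/def2-TZVP in eight of ten or more of these steps. For this step the sum is 39.5 kcal/mol and the barrier at B3LYP-D3(BJ)/def2-TZVP 39.6 kcal/mol: 0.1 kcal/mol apart, within the allowance.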